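How high is the barrier for `FC(F)(F)c1ccc([C@@H:2]([O:6][CH:5]=[CH2:8])[CH:9]=[CH2:1])cc1>>FC(F)(F)c1ccc(/[CH:2]=[CH:9]/[CH2:1][CH2:8][CH:5]=[O:6])cc1`, and how far does that number differ from one level of theory to the next?

Start with the bonds: C8-C1 forms and O6-C2 breaks. Now read along the reactant. O6 joins C2 to C5, and C5 is double-bonded to C8. C2 carries the ring with the trifluoromethyl group and also C9, which is double-bonded to C1. Closing C8-C1 and opening O6-C2 changes the rest of the chain as well: C5-O6 rises to a double bond, C2-C9 rises to a double bond, C8-C5 drops to a single bond and C9-C1 drops to a single bond. As drawn, from left to right, this step is a Claisen-type [3,3]-sigmatropic rearrangement of an allyl vinyl or allyl aryl ether, sulfide or amine.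

The structures come from one optimisation level. The saddle point and the minima on both sides were optimised at B3LYP-D3(BJ)/def2-SVP in gas phase, and each other level here is a single point on those geometries. At the saddle point the reacting atoms form a ring of six atoms, in the shape of a boat. Three questions are open. How high is the saddle point? What is the energy of the product relative to the reactant? How far do those two numbers differ between levels?

Energies are given in electronic energy at B3LYP-D3(BJ)/def2-SVP in the gas phase and a barrier is counted from the reactant at its lowest located minimum, unless something else is named. The calculation gives a barrier of 27.8 kcal/mol at B3LYP-D3(BJ)/def2-SVP in the gas phase, in electronic energy, above the reactant at its lowest located minimum. For the whole step there is a reaction energy of -21.0 kcal/mol at B3LYP-D3(BJ)/def2-SVP in the gas phase, in electronic energy, between the reactant and the product, each at its lowest located minimum.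

Begin with the dispersion term, the one difference between the first two levels. With that term left out, the barrier is a barrier of 28.5 kcal/mol at B3LYP/def2-SVP//B3LYP-D3(BJ)/def2-SVP in the gas phase, in electronic energy, above the reactant at its lowest located minimum. At B3LYP-D3(BJ)/def2-SVP, in electronic energy, the D3(BJ) dispersion term moves the barrier, counted from the reactant at its lowest located minimum, by 0.7 kcal/mol: the two values count as about the same. The reaction energy in this case is a reaction energy of -23.4 kcal/mol at B3LYP/def2-SVP//B3LYP-D3(BJ)/def2-SVP in the gas phase, in electronic energy, between the reactant and the product, each at its lowest located minimum.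

Now change the functional and keep the basis set. This single point yields a barrier of 36.8 kcal/mol at ωB97X-D/def2-SVP//B3LYP-D3(BJ)/def2-SVP in the gas phase, in electronic energy, above the reactant at its lowest located minimum, and the step as a whole comes to a reaction energy of -21.7 kcal/mol at ωB97X-D/def2-SVP//B3LYP-D3(BJ)/def2-SVP in the gas phase, in electronic energy, between the reactant and the product, each at its lowest located minimum. Against the starting level, set against B3LYP-D3(BJ)/def2-SVP, ωB97X-D/def2-SVP//B3LYP-D3(BJ)/def2-SVP raises the barrier, counted from the reactant at its lowest located minimum, by 9.0 kcal/mol; both barriers are in electronic energy in the gas phase.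

Keep that functional and go through the basis sets. One of them brings a barrier of 34.5 kcal/mol at ωB97X-D/def2-TZVP//B3LYP-D3(BJ)/def2-SVP in the gas phase, in electronic energy, above the reactant at its lowest located minimum, with a reaction energy of -21.7 kcal/mol at ωB97X-D/def2-TZVP//B3LYP-D3(BJ)/def2-SVP in the gas phase, in electronic energy, between the reactant and the product, each at its lowest located minimum. Here, set against B3LYP-D3(BJ)/def2-SVP, ωB97X-D/def2-TZVP//B3LYP-D3(BJ)/def2-SVP raises the barrier, counted from the reactant at its lowest located minimum, by 6.7 kcal/mol; both barriers are in electronic energy in the gas phase. The remaining basis set brings a barrier of 34.0 kcal/mol at ωB97X-D/6-311+G(d,p)//B3LYP-D3(BJ)/def2-SVP in the gas phase, in electronic energy, above the reactant at its lowest located minimum, with a reaction energy of -22.1 kcal/mol at ωB97X-D/6-311+G(d,p)//B3LYP-D3(BJ)/def2-SVP in the gas phase, in electronic energy, between the reactant and the product, each at its lowest located minimum. In this case, set against B3LYP-D3(BJ)/def2-SVP, ωB97X-D/6-311+G(d,p)//B3LYP-D3(BJ)/def2-SVP raises the barrier, counted from the reactant at its lowest located minimum, by 6.2 kcal/mol; both barriers are in electronic energy in the gas phase.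

One functional is left. On the same structures, it delivers a barrier of 36.6 kcal/mol at M06-2X/def2-TZVP//B3LYP-D3(BJ)/def2-SVP in the gas phase, in electronic energy, above the reactant at its lowest located minimum. Its value for the step is a reaction energy of -18.2 kcal/mol at M06-2X/def2-TZVP//B3LYP-D3(BJ)/def2-SVP in the gas phase, in electronic energy, between the reactant and the product, each at its lowest located minimum. Finally, set against B3LYP-D3(BJ)/def2-SVP, M06-2X/def2-TZVP//B3LYP-D3(BJ)/def2-SVP raises the barrier, counted from the reactant at its lowest located minimum, by 8.8 kcal/mol; both barriers are in electronic energy in the gas phase.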